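The reaction drawn as `O=CC1CC[C:8](=[O+:1][O-:2])[CH2:7]C1>>O=C[C@@H]1CC[C:8]([O:1][OH:2])=[CH:7]C1` turns on two bonds to one hydrogen: H7-O2 has to be made and H7-C7 has to be broken. The step drawn here, read from left to right, is a 1,4-shift of a hydrogen from the syn alkyl group of a carbonyl oxide to its end oxygen.

On the left stands a six-membered carbocycle. Its ring carbon C8 carries the carbonyl oxide unit, in which O1 is bonded to C8 and bears the formal positive charge, while O2, the end oxygen, bears the formal negative charge. C7 is the ring methylene beside C8 and holds H7. The ring carbon opposite C8 carries a formyl group, drawn alike on both sides. The hydrogen thus has to pass from C7 to O2, along a chain that runs through C8 and O1.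

On the right, C8 carries a hydroperoxy group, and both formal charges are gone. C7-C8 rises to a double bond, and C8-O1 drops to a single bond.

The saddle point between these structures and the minima on both sides were optimised at B3LYP-D3(BJ)/def2-SVP. Every other level below is a single point on those geometries. How high is the saddle point above the carbonyl oxide? What energy separates the two ends of the step? And how far do these numbers differ from one level to the next?

For all that comes now, energies are given in electronic energy at B3LYP-D3(BJ)/def2-SVP in the gas phase and a barrier is counted from the reactant at its lowest located minimum, unless something else is named. The transfer of H7 from C7 to O2 faces a barrier of 15.2 kcal/mol in electronic energy above the reactant at its lowest located minimum at B3LYP-D3(BJ)/def2-SVP in the gas phase. Taken from left to right, the step has a reaction energy that comes to -19.4 kcal/mol in electronic energy between the reactant and the product, each at its lowest located minimum at B3LYP-D3(BJ)/def2-SVP in the gas phase.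

A single point with B3LYP/6-31G(d) comes next. The saddle point now stands at a barrier of 16.9 kcal/mol in electronic energy above the reactant at its lowest located minimum at B3LYP/6-31G(d)//B3LYP-D3(BJ)/def2-SVP in the gas phase. In electronic energy in the gas phase, the change from B3LYP-D3(BJ)/def2-SVP to B3LYP/6-31G(d)//B3LYP-D3(BJ)/def2-SVP raises the barrier, counted from the reactant at its lowest located minimum, by 1.7 kcal/mol. The two ends of the step are separated by a reaction energy that comes to -16.1 kcal/mol in electronic energy between the reactant and the product, each at its lowest located minimum at B3LYP/6-31G(d)//B3LYP-D3(BJ)/def2-SVP in the gas phase.

Then comes M06-2X/6-311+G(d,p), with a different functional and a different basis set. The saddle point stands at a barrier of 16.2 kcal/mol in electronic energy above the reactant at its lowest located minimum at M06-2X/6-311+G(d,p)//B3LYP-D3(BJ)/def2-SVP in the gas phase. For the step as a whole, the calculation has a reaction energy that comes to -24.0 kcal/mol in electronic energy between the reactant and the product, each at its lowest located minimum at M06-2X/6-311+G(d,p)//B3LYP-D3(BJ)/def2-SVP in the gas phase.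

Two levels remain, one functional with two basis sets: ωB97X-D/6-311+G(d,p) and ωB97X-D/def2-TZVP. With the first basis set, the saddle point stands at a barrier of 17.0 kcal/mol in electronic energy above the reactant at its lowest located minimum at ωB97X-D/6-311+G(d,p)//B3LYP-D3(BJ)/def2-SVP in the gas phase. In electronic energy in the gas phase, the change from B3LYP-D3(BJ)/def2-SVP to ωB97X-D/6-311+G(d,p)//B3LYP-D3(BJ)/def2-SVP raises the barrier, counted from the reactant at its lowest located minimum, by 1.8 kcal/mol. The step as a whole comes to a reaction energy that comes to -19.2 kcal/mol in electronic energy between the reactant and the product, each at its lowest located minimum at ωB97X-D/6-311+G(d,p)//B3LYP-D3(BJ)/def2-SVP in the gas phase. With the second basis set, the saddle point stands at a barrier of 16.2 kcal/mol in electronic energy above the reactant at its lowest located minimum at ωB97X-D/def2-TZVP//B3LYP-D3(BJ)/def2-SVP in the gas phase. In electronic energy in the gas phase, the change from B3LYP-D3(BJ)/def2-SVP to ωB97X-D/def2-TZVP//B3LYP-D3(BJ)/def2-SVP moves the barrier, counted from the reactant at its lowest located minimum, by 1.0 kcal/mol: the two values count as about the same. The last single point closes the series with a reaction energy that comes to -19.3 kcal/mol in electronic energy between the reactant and the product, each at its lowest located minimum at ωB97X-D/def2-TZVP//B3LYP-D3(BJ)/def2-SVP in the gas phase.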